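`Br[C:4]#[N+:9][O-:6].CCS(=O)(=O)[C:8]#[N:1]>>CCS(=O)(=O)[c:8]1[o:6][n:9][c:4](Br)[n:1]1`

`[CH:4]#[N+:9][O-:6].CCS(=O)(=O)[C:8]#[N:1]>>CCS(=O)(=O)[c:8]1[o:6][n:9][cH:4][n:1]1`

One class holds both reactions shown: taken from left to right as drawn, either one is a 1,3-dipolar cycloaddition of a nitrile oxide to a cyano group.

The single change between the two reactions is the group on C4 of the nitrile oxide: the bromo member has a bromine there, the hydrogen member a hydrogen. The left-hand side of each reaction holds two separate molecules. One is the nitrile oxide, a three-atom chain of C4, N9 and O6, with a triple bond C4-N9, a formal plus charge on N9 and a formal minus charge on O6. The other has an ethylsulfonyl group on C8 of a cyano group, with a triple bond C8-N1. The right-hand side holds one molecule: a five-membered ring that runs C8, O6, N9, C4, N1 and back to C8, with the ethylsulfonyl group on C8. The right-hand side has two bonds that the left-hand side lacks: C4-N1 and O6-C8. As drawn, no link between two atoms is gone in either member. C4-N9 and N1-C8, triple on the left, are ring bonds drawn double on the right, and the formal charges are gone. The changed group sits directly on C4, an atom whose bonds change: at the end of the chain on the left, and on the ring carbon between N9 and N1 on the right.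

Either member's reaction energy is a difference between the separate, relaxed molecules of the two sides: right-hand side less left-hand side; reactants and products keep the structures optimised at B3LYP-D3(BJ)/def2-SVP, at whichever level their energy is computed; only the level changes; the reaction energies stay electronic and in the gas phase; lower means more negative or less positive, and a lower member is named only where the two differ by more than 1.0 kcal/mol. The reaction energies at B3LYP/def2-SVP are -57.2 kcal/mol (the bromo member) and -54.0 kcal/mol (the hydrogen member); the two differ by 3.2 kcal/mol, with the bromo member the lower. The bromo member's reaction energy at B3LYP-D3(BJ)/def2-SVP amounts to -62.2 kcal/mol, the hydrogen member's to -58.1 kcal/mol; the difference comes to 4.1 kcal/mol, and the lower value belongs to the bromo member. The hydrogen member's reaction energy less the bromo member's equals the energy of an exchange on paper, in which the hydrogen member's reaction runs forwards and the bromo member's backwards. The shifts from B3LYP/def2-SVP to B3LYP-D3(BJ)/def2-SVP are -5.0 kcal/mol (the bromo member) and -4.1 kcal/mol (the hydrogen member); the difference between the two changes by 0.9 kcal/mol, from +3.2 kcal/mol to +4.1 kcal/mol. In this class, where 60 pairs of 45 reactions are counted, the median sizes are 4.4 kcal/mol for the shift of a reaction energy and 0.4 kcal/mol for the change of a difference; in eight pairs out of ten the change stays at 0.8 kcal/mol or less; ranking is possible at B3LYP/def2-SVP for 38 pairs: at B3LYP-D3(BJ)/def2-SVP the ranking comes out the same in 38, opposite in none, too close to call in none; this pair is part of that count. If the pair is a new one of this class, the difference at B3LYP/def2-SVP serves as the estimate at B3LYP-D3(BJ)/def2-SVP, to within 0.8 kcal/mol eight times out of ten; of the 38 ranked pairs the ranking survives in 38; single reaction energies are shifted at least twice as much, 4.4 kcal/mol against 0.4 kcal/mol in the median; the 0.8 kcal/mol reflects how the differences scatter, not how accurate either level is. This pair: a change of 0.9 kcal/mol in the difference, outside the 0.8 kcal/mol that covers eight pairs in ten; the bromo member stays the lower member, at B3LYP/def2-SVP and at B3LYP-D3(BJ)/def2-SVP.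

How often such an estimate holds was counted on some computed cases of the class; for further cases it may hold less often.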